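Two groups stand close to the reacting atoms in this case. In `COc1cccc[n:9]1` a methoxy group sits on the ring carbon adjacent to N9, and in `CC(C)[CH2:4][Br:2]` C4 carries Br2 and is joined to a carbon bearing two methyl groups. The reaction as drawn is `COc1cccc[n:9]1.CC(C)[CH2:4][Br:2]>>COc1cccc[n+:9]1[CH2:4]C(C)C.[Br-:2]`. The new bond is N9-C4, and C4-Br2 breaks. The ring of `COc1cccc[n+:9]1[CH2:4]C(C)C` carries a formal positive charge on N9, and Br2 leaves as `[Br-]`. The step drawn here, read from left to right, is a Menshutkin-type alkylation of an azine at nitrogen by an alkyl halide.

The questions that these structures raise are how high the barrier stands and where the step ends. The forecaster reasoned that branching on the carbon next to C4 would obstruct backside approach and raise the barrier. It reasoned that the methoxy group should make N9 more nucleophilic (probably a mistake, since next to the ring nitrogen the group's inductive withdrawal outweighs its π donation), but it also expected that the same group would obstruct attack at N9. The forecaster thought that the oxygen lone pairs would repel the incoming alkyl group. A barrier above that of an unhindered methylation was expected from these effects. The forecaster judged that the group beside N9 would weaken the new bond in the product. It concluded that this cost and the separation of the ions would offset the gain from the carbon-nitrogen bond in a polar medium, and it expected a reaction energy on the positive side.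

For the discussion that follows, the level is ωB97M-V/def2-TZVP//B3LYP-D3(BJ)/ma-def2-SVP (with p functions on hydrogen) in a conductor-like polarizable continuum model of acetonitrile and the energies are given in electronic energy, unless something else is named; a barrier is counted from the separated molecules; the geometries were optimised in that medium too. The calculation finds a barrier in electronic energy above the separated molecules at ωB97M-V/def2-TZVP//B3LYP-D3(BJ)/ma-def2-SVP (with p functions on hydrogen) in a conductor-like polarizable continuum model of acetonitrile that comes to 20.1 kcal/mol. The blind forecast of 27.0 kcal/mol for the barrier in electronic energy above the separated molecules at ωB97M-V/def2-TZVP//B3LYP-D3(BJ)/ma-def2-SVP (with p functions on hydrogen) in a conductor-like polarizable continuum model of acetonitrile lies 6.9 kcal/mol over the calculated value.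

The separated molecules are one possible zero of the count. The partners also meet in a complex at the reactant end of the path, and that minimum is a starting point of its own. From there the saddle point stands at a barrier in electronic energy above the complex of the two partners at ωB97M-V/def2-TZVP//B3LYP-D3(BJ)/ma-def2-SVP (with p functions on hydrogen) in a conductor-like polarizable continuum model of acetonitrile that comes to 23.1 kcal/mol. How far apart the two zeros lie is a question of its own. Counted from the complex of the two partners the barrier in electronic energy at B3LYP-D3(BJ)/ma-def2-SVP (with p functions on hydrogen) in a conductor-like polarizable continuum model of acetonitrile is 3.6 kcal/mol higher than counted from the separated molecules. One caution: in a basis of this size each partner borrows the other's basis functions once the two are close, which lowers the complex and the transition state by a few kcal/mol against the separated molecules (basis-set superposition).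

The saddle point and the minima can also be kept fixed while the method changes. The barrier in electronic energy above the separated molecules in a conductor-like polarizable continuum model of acetonitrile, always with the saddle point and the minima on both sides as optimised at B3LYP-D3(BJ)/ma-def2-SVP (with p functions on hydrogen), comes to 14.4 kcal/mol at B3LYP-D3(BJ)/ma-def2-SVP (with p functions on hydrogen), 21.3 kcal/mol at M06-2X/def2-TZVP, 20.3 kcal/mol at ωB97X-D/def2-TZVP and 20.1 kcal/mol at ωB97M-V/def2-TZVP.

Three continuum media can then be set side by side on those same geometries. Going from the gas phase to a conductor-like polarizable continuum model of acetonitrile at B3LYP-D3(BJ)/ma-def2-SVP (with p functions on hydrogen), both on the geometries optimised in a conductor-like polarizable continuum model of acetonitrile, in electronic energy, lowers the barrier, counted from the separated molecules, by 8.4 kcal/mol. Likewise, going from the gas phase to a conductor-like polarizable continuum model of dichloromethane at B3LYP-D3(BJ)/ma-def2-SVP (with p functions on hydrogen), both on the geometries optimised in a conductor-like polarizable continuum model of acetonitrile, in electronic energy, lowers the barrier, counted from the separated molecules, by 7.4 kcal/mol. Finally, going from the gas phase to a conductor-like polarizable continuum model of water at B3LYP-D3(BJ)/ma-def2-SVP (with p functions on hydrogen), both on the geometries optimised in a conductor-like polarizable continuum model of acetonitrile, in electronic energy, lowers the barrier, counted from the separated molecules, by 8.6 kcal/mol.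

There remains the end of the step. The separate products give a reaction energy in electronic energy between the separate, relaxed molecules of the two sides at ωB97M-V/def2-TZVP//B3LYP-D3(BJ)/ma-def2-SVP (with p functions on hydrogen) in a conductor-like polarizable continuum model of acetonitrile that comes to -15.8 kcal/mol. The blind forecast of 4.0 kcal/mol for the reaction energy in electronic energy between the separate, relaxed molecules of the two sides at ωB97M-V/def2-TZVP//B3LYP-D3(BJ)/ma-def2-SVP (with p functions on hydrogen) in a conductor-like polarizable continuum model of acetonitrile lies 19.8 kcal/mol over the calculated value. The path itself closes with a reaction energy in electronic energy between the minima at the two ends of the path at ωB97M-V/def2-TZVP//B3LYP-D3(BJ)/ma-def2-SVP (with p functions on hydrogen) in a conductor-like polarizable continuum model of acetonitrile that comes to -17.2 kcal/mol. The geometry's own method gives a reaction energy in electronic energy between the minima at the two ends of the path at B3LYP-D3(BJ)/ma-def2-SVP (with p functions on hydrogen) in a conductor-like polarizable continuum model of acetonitrile that comes to -21.4 kcal/mol.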